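What has to happen to the bonds in `COC(=O)[C:8]1=[C:6](C2CC2)[CH2:5][S:7](=O)(=O)[CH2:1]1>>COC(=O)[C:8]([C:6](C1CC1)=[CH2:5])=[CH2:1].O=[S:7]=O`, and what stands on each side?

Two bonds have to break, C5-S7 and C1-S7, and every new double bond on the product side lies between carbons already joined in the ring. As drawn, from left to right, this step is a cheletropic loss of sulfur dioxide from a 3-sulfolene to a diene.

The reactant `COC(=O)[C:8]1=[C:6](C2CC2)[CH2:5][S:7](=O)(=O)[CH2:1]1` is a five-membered ring of one sulfur and four carbons, read round as S7, C1, C8, C6 and C5. S7 carries two oxygens, each doubly bonded to it, and its two ring bonds run to the methylene carbons C1 and C5. The ring double bond joins C8 and C6. C8 bears a methyl ester group through its carbonyl carbon, and C6 bears a cyclopropyl group.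

On the product side stand two separate molecules. One is the open-chain diene `COC(=O)[C:8]([C:6](C1CC1)=[CH2:5])=[CH2:1]`, in which C1 and C5 are terminal methylene carbons. C5-C6 rises to a double bond, C8-C1 rises to a double bond, and C6-C8 drops to a single bond. The other is sulfur dioxide, `O=[S:7]=O`, where S7 holds its two oxygens alone.

The geometries come from B3LYP-D3(BJ)/def2-SVP and stay the same at both levels; a reaction energy is the difference between the separate, relaxed molecules of the two sides; the energies are electronic, in the gas phase. At B3LYP/def2-SVP this step's reaction energy is 9.0 kcal/mol; at B3LYP-D3(BJ)/def2-SVP it is 15.0 kcal/mol; the shift is +6.0 kcal/mol. Over 493 counted steps of this class, the shift has a median of +7.6 kcal/mol, eight of ten from +6.3 kcal/mol to +10.1 kcal/mol; this step, one of those counted, lies under that span. For a further step in this class, the class's rule gives its reaction energy at B3LYP-D3(BJ)/def2-SVP as the one at B3LYP/def2-SVP plus 7.6 kcal/mol, allowing 2.5 kcal/mol (how far the span above reaches from its median); what the margin covers is the shift's spread among the counted steps, not the error of either level. On this step: 9.0 kcal/mol plus 7.6 kcal/mol gives 16.6 kcal/mol, where B3LYP-D3(BJ)/def2-SVP gives 15.0 kcal/mol; 1.6 kcal/mol apart, inside the margin; a step beyond the span's end nearer the median can still lie inside the margin, which is the span's longer side. B3LYP-D3(BJ)/def2-SVP puts this step's reaction energy too low: on the same geometries ωB97M-V/def2-TZVP gives +22.4 kcal/mol.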